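Notes to self on the diazo ketone plus alkene case. The forecaster reasoned that the acetyl group on the diazo carbon should pull the frontier orbitals of that molecule down. It mistook the terminal nitrogen for the nucleophilic end, which in a diazo compound is the carbon. The forecaster pictured the cyclopropyl group as a giver of electron density that would steady positive character on the substituted alkene carbon. From this it reasoned that the bond from nitrogen to the bare methylene carbon should be the tighter of the two at the saddle point, and that the bond between the two substituted carbons should be the looser one. For the barrier, the forecaster argued that the pairing of the two molecules would keep the climb moderate, since the alkene was thought to have nothing special to push it along. With two long forming bonds and carbons that would still be close to flat, the forecaster concluded that the saddle point should come early on the path.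

Now the structures, so that I can find the atoms again. The whole step is `CC(=O)[CH:7]=[N+:9]=[N-:5].C[C:1](C1CC1)=[CH2:4]>>CC(=O)[C@@H:7]1[N:9]=[N:5][CH2:4][C@@:1]1(C)C1CC1`. To fix the names: partner A is `CC(=O)[CH:7]=[N+:9]=[N-:5]`, which bears N5, C7 and N9, and partner B is `[CH2:4]=[C:1](C)C1CC1`, which bears C1 and C4. In the drawn structures C7 carries the acetyl group and one hydrogen. N9 is the middle nitrogen and N5 the end one. C1 carries the methyl group and the cyclopropyl ring, and C4 is the methylene end of the alkene. Two bonds form, C7-C1 and N5-C4, and the product `CC(=O)[C@@H:7]1[N:9]=[N:5][CH2:4][C@@:1]1(C)C1CC1` has a new ring of five atoms. The reacting atoms C7, N9, N5, C4 and C1 also make up the ring of five atoms at the saddle point, where the acetyl carbonyl group is turned s-trans to the C7-N9 bond. On the course of the path, the path has a single stage, and the optimised saddle point has a single imaginary frequency of 457i cm-1.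

Geometry next, bond by bond. For the carbon-carbon contact the optimised structure has C7-C1 at 2.29 Å at the transition state, against C7-C1 at 1.56 Å at the product end of the path. On that distance, the blind forecast of 2.52 Å for C7-C1 at the transition state was 0.23 Å too long. The nitrogen-carbon contact comes out as N5-C4 at 2.10 Å, and the path ends with N5-C4 at 1.48 Å at the product end of the path. The blind forecast of 2.18 Å for N5-C4 at the transition state was 0.08 Å too long, which counts as a hit.

How far along is the bonding? A convention to note before anything else: by bond order is meant the Wiberg bond order in the IAO basis, by charge the IAO charge, at B3LYP-D3(BJ)/def2-SVP. The analysis then says that C7-C1 has covered 35% of the way to its product bond order at the transition state, and that N5-C4 has covered 41% of the way to its product bond order. Pooled, on average the two forming bonds stand at 38% of their change in bond order, and the same analysis yields a synchronicity of 0.92 at the transition state. The alkene bond itself shows a C1-C4 bond order of 1.46 at the transition state. As for where the saddle point lies, the blind forecast that the transition state would be early holds: the saddle point is early.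

A side look at the orbitals and at charge flow, for my own orientation. In the frontier orbitals, the gap from the HOMO of partner A to the LUMO of partner B at B3LYP-D3(BJ)/def2-SVP, 7.4 eV, is larger than the gap from the HOMO of partner B to the LUMO of partner A at B3LYP-D3(BJ)/def2-SVP, 4.2 eV. Across the two molecules, partner A has taken up 0.04 e of charge at the transition state.

Energies. Convention to remember: barriers are counted from the separated molecules; unless something else is named they are given in electronic energy, in the gas phase, at ωB97M-V/def2-TZVP//B3LYP-D3(BJ)/def2-SVP. Splitting the climb into parts at the geometry level, the 27.3 kcal/mol of electronic energy to distort partner A, the 11.1 kcal/mol of electronic energy to distort partner B and the electronic interaction energy of -21.9 kcal/mol between them add up to the barrier of 16.5 kcal/mol in electronic energy above the separated molecules at B3LYP-D3(BJ)/def2-SVP in the gas phase. The product side is reached with a reaction energy in electronic energy between the separate, relaxed molecules of the two sides at ωB97M-V/def2-TZVP//B3LYP-D3(BJ)/def2-SVP in the gas phase that comes to -29.4 kcal/mol. What is the climb that the forecast has to be set against? The calculation gives a 21.4 kcal/mol barrier in electronic energy above the separated molecules at ωB97M-V/def2-TZVP//B3LYP-D3(BJ)/def2-SVP in the gas phase. Set next to this number, the blind forecast of 15.5 kcal/mol for the barrier in electronic energy above the separated molecules at ωB97M-V/def2-TZVP//B3LYP-D3(BJ)/def2-SVP in the gas phase was 5.9 kcal/mol too low.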